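Which way round does this azide add to this alkyne, and how high is the barrier each way?

Let us begin with the structures as drawn. The azide is `Fc1ccc([N:3]=[N+:8]=[N-:6])cc1`: a fluorophenyl ring sits on N3, N8 stands in the middle of the chain, and N6 stands bare at its end. The alkyne is `FC(F)C[C:2]#[CH:5]`: C2 bears the difluoroethyl group, and C5 bears a hydrogen.

Each end of the azide can meet each end of the triple bond, and that gives a fork. One path is `Fc1ccc([N:3]=[N+:8]=[N-:6])cc1.FC(F)C[C:2]#[CH:5]>>Fc1ccc(-[n:3]2[n:8][n:6][c:2](CC(F)F)[cH:5]2)cc1`: N3-C5 forms and N6-C2 forms, and the substituted carbon lands at the terminal nitrogen. The other path is `Fc1ccc([N:3]=[N+:8]=[N-:6])cc1.FC(F)C[C:2]#[CH:5]>>Fc1ccc(-[n:3]2[n:8][n:6][cH:5][c:2]2CC(F)F)cc1`: N3-C2 forms and N6-C5 forms, and the substituted carbon lands at the substituted nitrogen.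

What would one look for before any calculation? The forecaster reasoned that N3 would be the more nucleophilic end of the azide and N6 the more electrophilic end. It reasoned that the fluorines would pull on the alkyne and leave C5 as its more electrophilic carbon. The forecaster judged that N3 with C5 and N6 with C2 would be the best-matched pairing. It thought that the chain on C2 would press on the fluorophenyl ring if it came to lie next to N3. The forecaster expected that the path with the substituted carbon at the terminal nitrogen would have the lower barrier.

For the energies, unless something else is named, barriers are counted from the separated molecules and given in electronic energy, in the gas phase, at ωB97M-V/def2-TZVP//B3LYP-D3(BJ)/def2-SVP. The blind forecast that the substituted carbon at terminal nitrogen path would have the lower barrier does not hold: the barrier in electronic energy above the separated molecules at ωB97M-V/def2-TZVP//B3LYP-D3(BJ)/def2-SVP in the gas phase on the substituted carbon at substituted nitrogen path, 19.4 kcal/mol, and that on the substituted carbon at terminal nitrogen path, 19.7 kcal/mol, are about the same. Put as a gap, the barrier in electronic energy above the separated molecules at ωB97M-V/def2-TZVP//B3LYP-D3(BJ)/def2-SVP in the gas phase of the substituted carbon at terminal nitrogen path and that of the substituted carbon at substituted nitrogen path lie 0.3 kcal/mol apart, which counts as about the same. The substituted carbon at substituted nitrogen path and the substituted carbon at terminal nitrogen path lie too close to name a winner.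

What do the two saddle points look like? In each of them the reacting atoms form a ring of five atoms. Start with the path joining N3 to C5, where the optimised structure has 2.19 Å for N3-C5 and 2.17 Å for N6-C2 at the transition state of the substituted carbon at terminal nitrogen path. On the path joining N3 to C2, N3-C2 at the transition state of the substituted carbon at substituted nitrogen path, 2.24 Å, is longer than N6-C5, 2.10 Å.

Charges and progress come next, and a convention goes with them: bond orders are Wiberg bond orders in the IAO basis and charges are IAO charges, at B3LYP-D3(BJ)/def2-SVP. The transition state is early in both paths. Looking at the pair of new bonds once more, N6-C2 and N3-C5 are about equally far along at the transition state of the substituted carbon at terminal nitrogen path.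

The charges let us set the two saddle points side by side, atom by atom. At the bare end of the azide, the charge on N6 at the transition state of the substituted carbon at substituted nitrogen path, -0.13 e, is more positive than that at the transition state of the substituted carbon at terminal nitrogen path, -0.17 e. On the alkyne carbons, the calculation finds -0.18 e on C5 at the transition state of the substituted carbon at terminal nitrogen path and -0.04 e on C2. The same two carbons on the other path carry -0.22 e on C5 at the transition state of the substituted carbon at substituted nitrogen path and -0.01 e on C2.

Each path ends in a ring of five atoms with three nitrogens and two carbons, `Fc1ccc(-n2cc(CC(F)F)nn2)cc1` on one side and `Fc1ccc(-n2nncc2CC(F)F)cc1` on the other. For the overall step, the reaction energy in electronic energy between the separate, relaxed molecules of the two sides at ωB97M-V/def2-TZVP//B3LYP-D3(BJ)/def2-SVP in the gas phase on the substituted carbon at terminal nitrogen path, -73.7 kcal/mol, is lower than that on the substituted carbon at substituted nitrogen path, -71.6 kcal/mol. One more pair of barriers stands beside the pair we began with: the barrier in electronic energy above the separated molecules at B3LYP-D3(BJ)/def2-SVP in the gas phase on the substituted carbon at substituted nitrogen path, 13.6 kcal/mol, and that on the substituted carbon at terminal nitrogen path, 13.7 kcal/mol, are about the same.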